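`CC(=O)[C:9]#[N+:4][O-:2].CO/[CH:6]=[CH:1]/C#N`

Five atoms make up the ring in which the bonds change: C9, N4 and O2 from one molecule, C6 and C1 from the other. The three-atom unit belongs to `CC(=O)[C:9]#[N+:4][O-:2]`. It is drawn with a triple bond from C9 to N4, a formal plus charge on N4 and a formal minus charge on O2. C9 carries one substituent, an acetyl group, and the ketone carbonyl carbon is bonded directly to this reacting carbon. N4 holds no group besides C9 and O2, and O2 is bonded to N4 alone.

The two-atom unit belongs to `CO/[CH:6]=[CH:1]/C#N`, with a carbon-carbon double bond between C6 and C1, drawn (E). Each end holds one hydrogen and one group. C6 bears a methoxy group, joined through its oxygen. C1 bears a cyano group, joined through its carbon.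

C9-C6 forms at the carbon with the methoxy group, and O2-C1 forms at the carbon with the cyano group. C9-N4 drops to a double bond, and C6-C1 drops to a single bond. As drawn, nothing breaks, N4 and O2 stay joined, and the formal charges are gone.

The product is `CO[C@@H:6]1[C:9](C(C)=O)=[N:4][O:2][C@H:1]1C#N`, a neutral five-membered ring with one oxygen and one nitrogen side by side. Going round it from O2, the ring atoms run N4, C9, C6, C1 and back to O2. The acetyl group stays on C9, the ring carbon double-bonded to N4. The methoxy group stays on C6 and the cyano group on C1, and each of these neighbouring ring carbons keeps its hydrogen. C6 and C1 are stereocentres in the drawn product. The acetyl group and the cyano group are each carried over intact.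

This reaction's class has a card, which rests on 33 reactions of our own computing; each is, as drawn, a 1,3-dipolar cycloaddition of a nitrile oxide to an alkene, and has a path that joins its two ends; all of them pair a nitrile oxide with an (E)-1,2-disubstituted alkene, and vary in the group on the nitrile oxide's carbon and in the (E) group on the beta carbon of the unsaturated nitrile. Energies are electronic energies at ωB97M-V/def2-TZVP//B3LYP-D3(BJ)/def2-SVP in the gas phase; a barrier counts from the separated molecules. The card's median barrier is 14.0 kcal/mol, and eight of ten of its barriers lie between 10.8 kcal/mol and 21.3 kcal/mol. How far such an estimate carries, the members show: left out in turn and given the median of the others, they are missed by 4.5 kcal/mol on the mean; for 9% of them the estimate lies within two kcal/mol. Left out in its turn, this reaction is given 14.0 kcal/mol. The calculation gives a barrier of 19.3 kcal/mol. That lies inside the span of the card's middle eight tenths. The estimate missed by 5.3 kcal/mol, too low; that is larger than the card's mean error of 4.5 kcal/mol. At the saddle point, C9-C6: between 2.04 Å and 2.20 Å in eight of ten of the card's reactions, 2.14 Å by the card's estimate, 2.05 Å in the calculation; O2-C1: between 2.25 Å and 2.45 Å in eight of ten of the card's reactions, 2.31 Å by the card's estimate, 2.32 Å in the calculation. Judged by how far the bond changes have come, the transition state is early.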